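Notes to self on the silyl shift in `CC(C)[C:2](=[O:1])[CH2:7][Si:9](C)(C)C`, going to `C=C(O[Si](C)(C)C)C(C)C`. What the forecaster could see: the two drawn structures, the list of bonds that change, and the method and medium to be used. What it could not see: any energy, any length, any bond order from the calculation.

The structures first. In the reactant, the trimethylsilyl group hangs on the methylene carbon C7, and C7 is bonded to the carbonyl carbon C2, which carries O1 and an isopropyl group. In the product, silicon sits on oxygen. So Si9-O1 forms and Si9-C7 breaks. Along with that, C7-C2 rises to a double bond, and C2-O1 drops to a single bond. The labelled reaction for reference is `CC(C)[C:2](=[O:1])[CH2:7][Si:9](C)(C)C>>CC(C)[C:2]([O:1][Si:9](C)(C)C)=[CH2:7]`.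

Now the forecast, kept short. The forecaster pictured a single intramolecular migration with silicon bridging carbon and oxygen. It reasoned that silicon takes on an extra neighbour readily and binds oxygen strongly, so the shift should release energy. It also expected a cost from the tight cyclic arrangement, and it thought that the silicon-carbon bond would have to stretch a good way before the new bond to oxygen could pay anything back. From those two pulls the forecaster guessed its barrier. For the geometry, the forecaster expected the breaking bond to be clearly elongated, and it expected the forming bond to be still long against its value in the product. Because it thought the reaction releases energy, the forecaster concluded that the transition state would be early.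

On to the computed geometry, starting with the bond that breaks. The optimised reactant has an Si9-C7 distance of 1.92 Å at the reactant end of the path. At the saddle point the same pair of atoms shows an Si9-C7 distance of 2.29 Å at the transition state. Regarding this stretch, the forecast of 2.30 Å for Si9-C7 came out 0.01 Å too long, which counts as a hit.

The new bond comes next. Here the structure has an Si9-O1 distance of 1.98 Å, to be set against an Si9-O1 distance of 1.70 Å at the product end of the path. The blind forecast of 2.10 Å for Si9-O1 at the transition state came out 0.12 Å too long, which counts as a hit.

Energies now, and the convention needs noting: what follows is electronic energy at ωB97M-V/def2-TZVP on geometries from B3LYP-D3(BJ)/def2-SVP in the gas phase wherever nothing else is named, with each barrier counted from the minimum at the reactant end of the path. I want the spread over methods on file, since I will forget it otherwise. In the calculation, keeping the structures of the saddle point and of the minima on both sides as B3LYP-D3(BJ)/def2-SVP gave them, the barrier in electronic energy above the minimum at the reactant end of the path in the gas phase is 33.3 kcal/mol at B3LYP-D3(BJ)/def2-SVP, 31.8 kcal/mol at M06-2X/6-31G(d), 30.5 kcal/mol at PBE0-D3(BJ)/def2-TZVP, 33.5 kcal/mol at ωB97X-D/def2-TZVP and 29.7 kcal/mol at ωB97M-V/def2-TZVP. As to the height of the climb, the blind forecast of 33.0 kcal/mol for the barrier in electronic energy above the minimum at the reactant end of the path at ωB97M-V/def2-TZVP//B3LYP-D3(BJ)/def2-SVP in the gas phase came out 3.3 kcal/mol too high. For the other end of the path the calculation gives a reaction energy of -10.7 kcal/mol in electronic energy between the minima at the two ends of the path at ωB97M-V/def2-TZVP//B3LYP-D3(BJ)/def2-SVP in the gas phase. A quick note on media as well: going from the gas phase to the SMD (solvation model based on density) continuum model of toluene at B3LYP-D3(BJ)/def2-SVP, in electronic energy, moves the barrier, counted from the reactant at its lowest located minimum, by 0.7 kcal/mol, which counts as about the same. For the polar case, going from the gas phase to the SMD (solvation model based on density) continuum model of acetonitrile at B3LYP-D3(BJ)/def2-SVP, in electronic energy, raises the barrier, counted from the reactant at its lowest located minimum, by 1.2 kcal/mol.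

Finally, where the saddle point lies between the two ends. One definition beforehand: by bond order is meant the Wiberg bond order in the IAO basis, by charge the IAO charge, at B3LYP-D3(BJ)/def2-SVP. The two bonds to silicon carry an Si9-O1 bond order of 0.40 at the transition state and an Si9-C7 bond order of 0.36. The backbone of the migration has a C7-C2 bond order of 1.39 and a C2-O1 bond order of 1.36. Expressed as progress, Si9-O1 stands at 53% of its change in bond order, and Si9-C7 stands at 56% of its change in bond order. Comparing the pair, at the transition state, Si9-C7 and Si9-O1 are about equally far along. Averaged, the two forming and breaking bonds have made 54% of their change in bond order on average at the transition state. The calculation also finds that the path runs in one stage. On the position of the transition state, the blind forecast that the transition state would be early does not hold: the saddle point is central.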